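Student: What happens, bond by bond, when these two molecules react: `FC(F)(F)[C:5]#[CH:7].c1ccc2c(c1)O[B:3]([Cl:1])O2>>FC(F)(F)/[C:5](=[CH:7]/[Cl:1])[B:3]1Oc2ccccc2O1`?

Tutor: Let us go through it slowly, and start at the reactant end of the path, with the two molecules just as they are drawn. On one side stands `FC(F)(F)[C:5]#[CH:7]`. C5 and C7 are joined by a triple bond; C5 carries the trifluoromethyl group and C7 carries the hydrogen. On the other side stands `c1ccc2c(c1)O[B:3]([Cl:1])O2`. B3 holds Cl1, and it also holds two oxygen atoms, which tie it to a benzene ring.

Now read the right-hand side of the arrow, atom by atom. `FC(F)(F)/[C:5](=[CH:7]/[Cl:1])[B:3]1Oc2ccccc2O1` has B3 on C5 and Cl1 on C7, and the two oxygen atoms are still on B3. Two bonds form and one breaks. C5-B3 forms. C7-Cl1 forms. B3-Cl1 breaks. As drawn, C5-C7 drops to a double bond. The step drawn here, read from left to right, is a haloboration of an alkyne, boron and the halogen adding to one side over four centres.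

That leaves two things to settle, and we take them as we come to them: where the energy peaks, and in what order the bonds change. We need one convention for the numbers: unless the sentence names something else, read every energy as electronic energy at B3LYP-D3(BJ)/def2-SVP in the gas phase and every barrier as measured from the complex of the two partners. And for the bonds, by bond order is meant the Wiberg bond order in the IAO basis, by charge the IAO charge.

Where does the transition state lie? The transition state comes at 28% of the stretch of the path in which the bonds change. Keep your eye on C5-B3, C7-Cl1 and B3-Cl1 at that spot. The point at 28% of the stretch of the path in which the bonds change has an electronic energy at B3LYP-D3(BJ)/def2-SVP in the gas phase of 32.4 kcal/mol above the complex of the two partners, with 1.73 Å for C5-B3 (bond order 0.60), 2.38 Å for C7-Cl1 (0.35), 1.94 Å for B3-Cl1 (0.78). For the climb, the calculation gives a barrier of 32.4 kcal/mol at B3LYP-D3(BJ)/def2-SVP in the gas phase, in electronic energy, above the complex of the two partners. Right beside it stands a barrier of 37.5 kcal/mol at ωB97M-V/def2-TZVP//B3LYP-D3(BJ)/def2-SVP in the gas phase, in electronic energy, above the complex of the two partners.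

Is this transition state early or late? Early or late is judged here by the bond orders: on average the three forming and breaking bonds have come 42% of their way at the transition state (early under 40%, late over 60%), which makes it central; the place on the way, in per cent of the stretch, is a second measure.

Do the bonds change together or one after the other? Along the path C7-Cl1 and B3-Cl1 change together. Taking each of the three bonds on its own, C5-B3 is half changed at 23% of the stretch of the path in which the bonds change, C7-Cl1 is half changed at 34% of that stretch, and B3-Cl1 is half changed at 37% of that stretch.

Now stay with Cl1, and follow B3-Cl1 and C7-Cl1 on along the path. The point at 99% of the stretch of the path in which the bonds change has an electronic energy at B3LYP-D3(BJ)/def2-SVP in the gas phase of 10.3 kcal/mol below the complex of the two partners, with 1.55 Å for C5-B3 (bond order 0.92), 1.75 Å for C7-Cl1 (1.05), 2.91 Å for B3-Cl1 (0.05). The path goes on beyond the point at 99% of that stretch: the energy there is still 11.2 kcal/mol above the minimum at the product end of the path. The whole step has a reaction energy of -21.5 kcal/mol at B3LYP-D3(BJ)/def2-SVP in the gas phase, in electronic energy, between the minima at the two ends of the path.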